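`C[Si](C)(C)C[C@H:1]1[CH:9]=[CH:3][CH2:2][N:8]=[N:7]1>>C[Si](C)(C)C/[CH:1]=[CH:9]/[CH:3]=[CH2:2].[N:8]#[N:7]`

`C[C@H:1]1[CH:9]=[CH:3][CH2:2][N:8]=[N:7]1>>C/[CH:1]=[CH:9]/[CH:3]=[CH2:2].[N:8]#[N:7]`

One class holds both reactions shown: taken from left to right as drawn, either one is a retro-Diels-Alder loss of dinitrogen from a 3,6-dihydropyridazine to a diene.

The single change between the two structures is the group on C1: a (trimethylsilyl)methyl group in the (trimethylsilyl)methyl member, a methyl group in the methyl member. On the left-hand side of each reaction stands one molecule, a six-membered ring of C1, C9, C3, C2, N8 and N7. On the right-hand side stand two molecules: an open-chain diene running C1, C9, C3, C2, and dinitrogen, made of N7 and N8. The bonds that change are the same in both members. C1-N7 is lost, and C2-N8 is lost. C1-C9 rises to a double bond, and C3-C2 rises to a double bond. C9-C3 drops to a single bond. N8-N7 rises to a triple bond. The changed group sits on C1 on both sides, so it stands directly on an atom whose bonds change: on the left-hand side on the ring carbon bonded to N7, on the right-hand side on one end of the diene. C2, the other end of the diene, is a methylene end and carries no group. In the (trimethylsilyl)methyl member a methylene stands on C1 and the silicon atom stands on that methylene.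

Reaction energies are ranked with their signs, the more negative being the lower, and not ranked at 1.0 kcal/mol or less apart; a reaction energy is, for both members, the difference between the separate, relaxed molecules of the two sides, left-hand side subtracted from right-hand side; the four numbers rest on the structures optimised in the gas phase; what is compared throughout is the electronic reaction energy at B3LYP-D3(BJ)/def2-SVP.

The reaction energies in the gas phase are -33.5 kcal/mol (the (trimethylsilyl)methyl member) and -33.0 kcal/mol (the methyl member); with a difference of 0.5 kcal/mol no lower member is named.

Taken in a conductor-like polarizable continuum model of acetonitrile, the reaction energy is -31.2 kcal/mol in the (trimethylsilyl)methyl member's case and -29.8 kcal/mol in the methyl member's, so that the (trimethylsilyl)methyl member lies 1.4 kcal/mol lower.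

Subtracting the (trimethylsilyl)methyl member's reaction energy from the methyl member's gives the energy of a formal exchange: the methyl member's reaction forwards, the (trimethylsilyl)methyl member's backwards.

As the medium changes, the (trimethylsilyl)methyl member's reaction energy shifts by +2.3 kcal/mol, the methyl member's by +3.2 kcal/mol; the difference was +0.5 kcal/mol and becomes +1.4 kcal/mol: a change of 0.9 kcal/mol.

From 253 reactions of this class 315 pairs were formed and counted: the median sizes are 3.2 kcal/mol for the shift of a reaction energy and 0.4 kcal/mol for the change of a difference; in eight pairs out of ten the change stays at 0.8 kcal/mol or less; ranking is possible in the gas phase for 240 pairs: in the conductor-like model of acetonitrile the ranking comes out the same in 221, opposite in 1, too close to call in 18; this pair was itself counted for the class.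

In the case of one more pair from this class, take the difference in the conductor-like model of acetonitrile to be its value in the gas phase: within 0.8 kcal/mol of that value eight times out of ten; of the 240 ranked pairs the ranking survives in 221; one reaction energy alone shifts by 3.2 kcal/mol in the median, at least double the 0.4 kcal/mol of a difference; the counts compare one setting with the other and give no verdict on the continuum model.

Held against that rule, this pair's difference changes by 0.9 kcal/mol, outside the rule's 0.8 kcal/mol; no ranking can be given in the gas phase; in the conductor-like model of acetonitrile the (trimethylsilyl)methyl member is the lower.

How often such an estimate holds was counted on some computed cases of the class; for further cases it may hold less often.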